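Question: which bonds change, and between which labelled atoms, in the step `C[C:3]1=[C:1](c2c(F)c(F)c(F)c(F)c2F)[CH2:4][C:7](=O)[O:5][CH2:6]1>>C[C:3]([C:1](c1c(F)c(F)c(F)c(F)c1F)=[CH2:4])=[CH2:6].O=[C:7]=[O:5]`?

C1 carries a pentafluorophenyl group and C3 carries a methyl group. The pentafluorophenyl group holds five fluorine atoms, one on every free carbon of its ring, including both carbons next to the bond to C1. C4 is a methylene carbon that joins C1 to the carbonyl carbon C7, and C6 is a methylene carbon that joins C3 to the ring oxygen O5. Neither C1 nor C3 bears a hydrogen. C7 bears a carbonyl oxygen and a single bond to O5, an ester group built into the ring.

The step drawn here, read from left to right, is a retro-hetero-Diels-Alder loss of carbon dioxide from a 3,6-dihydro-2-pyranone to a diene.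

The reactant holds one six-membered lactone ring, and that ring has a carbon-carbon double bond between C1 and C3. Two ring bonds break, C4-C7 and C6-O5. One of them is a carbon-carbon bond and the other a carbon-oxygen bond, and each has a methylene carbon at one end and a member of the ester group at the other. C4-C1 rises to a double bond. C3-C6 rises to a double bond. C1-C3 drops to a single bond. O5-C7 rises to a double bond. The ring atoms C4, C1, C3 and C6 end in the diene `[CH2:6]=[C:3](C)[C:1](=[CH2:4])c1c(F)c(F)c(F)c(F)c1F`, with C4 and C6 as its methylene ends, and C7 and O5 end in `O=C=O`.

The barriers told here are electronic energies, all at B3LYP-D3(BJ)/def2-SVP; nothing was optimised in a solvent model: the gas-phase geometries are kept, and the energy in such a model is computed on them as they are; each barrier stands above the reactant at its lowest located minimum. This step's barrier stands at 40.4 kcal/mol in a conductor-like polarizable continuum model of acetonitrile and at 41.2 kcal/mol in the SMD (solvation model based on density) continuum model of acetonitrile: the change of model shifts the barrier by +0.8 kcal/mol. In the class as counted, 493 steps, the same change of model shifts the barrier by +0.7 kcal/mol in the median, and by +0.3 kcal/mol to +1.1 kcal/mol in eight of ten; this step belongs to those counted and lies within that span. If a further step of this class is in question, the estimate of the barrier in the SMD model of acetonitrile is the value in the conductor-like model of acetonitrile plus 0.7 kcal/mol, in most cases within 0.4 kcal/mol, the span's greatest distance from the median; the margin is as wide as the shift scatters in the class and says nothing of a model's accuracy; with 0.4 kcal/mol of margin on 0.7 kcal/mol, eight cases of ten share the sign of the shift, while its size runs from +0.3 kcal/mol to +1.1 kcal/mol. Worked through for this step, 40.4 kcal/mol plus 0.7 kcal/mol equals 41.1 kcal/mol; computed in the SMD model of acetonitrile, the barrier is 41.2 kcal/mol; the two lie 0.1 kcal/mol apart, inside the margin; had nothing been added, 0.8 kcal/mol would lie between the two.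

How often such an estimate holds was counted on some computed cases of the class; for further cases it may hold less often.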